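`C[C:6](=[CH2:9])[C:3](c1ccco1)=[N+:1]=[N-:7]`

Start at C3 of the reactant, the diazo carbon. It carries N1, which is bonded to the terminal N7, and it carries a furan ring, joined through the ring carbon next to oxygen. C3 is also bonded to C6, which bears a methyl group and a double bond to the methylene end C9. The atoms N7, N1, C3, C6 and C9 form an open chain, with N7 and C9 at its two ends.

What happens to that chain? The reaction as drawn is `C[C:6](=[CH2:9])[C:3](c1ccco1)=[N+:1]=[N-:7]>>C[C:6]1=[C:3](c2ccco2)[N:1]=[N:7][CH2:9]1`. C9-N7 forms. C6-C3 gains double-bond character, and C9-C6 and C3-N1 each drop to a single bond. The product holds a new ring of five atoms, three carbons and two nitrogens, and the furan ring is drawn unchanged. The step drawn here, read from left to right, is a 1,5-electrocyclisation of a vinyldiazo compound to a 3H-pyrazole.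

How high is the barrier of this closure? Does that height stay one figure when the kind of energy changes, and does it stay one figure when the count starts from another minimum?

Begin with the bare electronic energy. Barriers are counted from the reactant at its lowest located minimum; unless something else is named they are given in electronic energy, in the gas phase, at ωB97M-V/def2-TZVP//B3LYP-D3(BJ)/def2-SVP. The closure then has a barrier of 24.8 kcal/mol in electronic energy above the reactant at its lowest located minimum at ωB97M-V/def2-TZVP//B3LYP-D3(BJ)/def2-SVP in the gas phase.

What happens when vibrations enter? The calculation gives a barrier of 23.8 kcal/mol in electronic energy with zero-point energy above the reactant at its lowest located minimum at ωB97M-V/def2-TZVP//B3LYP-D3(BJ)/def2-SVP in the gas phase. Taken as a shift, the barrier, counted from the reactant at its lowest located minimum, moves by 1.0 kcal/mol, which counts as about the same, when electronic energy with zero-point energy takes the place of electronic energy at B3LYP-D3(BJ)/def2-SVP in the gas phase.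

And enthalpy? The saddle point then carries a barrier of 23.3 kcal/mol in enthalpy above the reactant at its lowest located minimum at ωB97M-V/def2-TZVP//B3LYP-D3(BJ)/def2-SVP in the gas phase. Read the same way, the barrier, counted from the reactant at its lowest located minimum, falls by 1.5 kcal/mol when enthalpy takes the place of electronic energy at B3LYP-D3(BJ)/def2-SVP in the gas phase.

What does free energy add to this? The free energy of activation is the enthalpy of activation minus the temperature times the entropy of activation, taken between the starting minimum and the saddle point. In the harmonic treatment the step shows a barrier of 24.6 kcal/mol in free energy (harmonic, 1 atm) above the reactant at its lowest located minimum at ωB97M-V/def2-TZVP//B3LYP-D3(BJ)/def2-SVP in the gas phase.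

How much hangs on the low modes? Handled after Grimme, they give a barrier of 24.4 kcal/mol in free energy (low modes after Grimme, 1 atm) above the reactant at its lowest located minimum at ωB97M-V/def2-TZVP//B3LYP-D3(BJ)/def2-SVP in the gas phase.

The standard state remains. Harmonic vibrations with that state changed give a barrier of 24.6 kcal/mol in free energy (harmonic, 1 M) above the reactant at its lowest located minimum at ωB97M-V/def2-TZVP//B3LYP-D3(BJ)/def2-SVP in the gas phase. The treatment of low modes with the same change gives a barrier of 24.4 kcal/mol in free energy (low modes after Grimme, 1 M) above the reactant at its lowest located minimum at ωB97M-V/def2-TZVP//B3LYP-D3(BJ)/def2-SVP in the gas phase.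

From where is the count made? One molecule reacts here, with no second partner to separate from it. Every figure so far starts at the reactant in its lowest minimum. The path itself begins in a minimum of its own, and the climb from there is a barrier of 24.2 kcal/mol in electronic energy above the minimum at the reactant end of the path at ωB97M-V/def2-TZVP//B3LYP-D3(BJ)/def2-SVP in the gas phase.

Where does the step lead? This closure shows a reaction energy of -13.6 kcal/mol in electronic energy between the minima at the two ends of the path at B3LYP-D3(BJ)/def2-SVP in the gas phase. The step has a reaction energy of -18.5 kcal/mol in electronic energy between the minima at the two ends of the path at ωB97M-V/def2-TZVP//B3LYP-D3(BJ)/def2-SVP in the gas phase.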